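Start with the groups on the reactant, `C[S@@+:8]([CH2-:3])[CH2:6][CH2:9]c1ncco1`. What sits on sulfur? S8 carries a positive formal charge and three carbons: a methyl group, the methylene C3 with the negative formal charge, and the methylene C6. And next to C6? C9 is a second methylene, and it bears an oxazole ring through the ring carbon between nitrogen and oxygen; H9 is one of the two hydrogens on C9. Here is the step: `C[S@@+:8]([CH2-:3])[CH2:6][CH2:9]c1ncco1>>C[S:8][CH3:3].c1coc([CH:9]=[CH2:6])n1`. As drawn, from left to right, this step is an alpha',beta elimination of a free sulfonium ylide over five centres, the ylide carbon taking the beta hydrogen, giving an alkene and a sulfide. Which bonds change? H9-C3 forms and H9-C9 breaks, which carries H9 from C9 across to C3. C6-S8 breaks as well, and C9-C6 rises to a double bond. What is new on the right? C3 is now a methyl group, and S8, now neutral, bears two methyl groups in the sulfide `CSC`. The alkene `[CH2:6]=[CH:9]c1ncco1` has the oxazole ring and one hydrogen on C9, and two hydrogens on C6. Gas phase, electronic energies, barriers from the reactant at its lowest located minimum; the geometries come from B3LYP-D3(BJ)/def2-SVP. The barrier of this step: 4.6 kcal/mol at B3LYP-D3(BJ)/def2-SVP; 7.9 kcal/mol at B3LYP-D3(BJ)/def2-TZVP; the move, +3.3 kcal/mol. The median move among 62 steps of its class computed alike is +3.5 kcal/mol; the middle eight tenths reach from +3.1 kcal/mol to +4.0 kcal/mol: this step lies inside that span. For a next step of this class computed alike, add the class's median to its barrier at B3LYP-D3(BJ)/def2-SVP and allow 0.5 kcal/mol either way for the barrier at B3LYP-D3(BJ)/def2-TZVP: for eight of ten or more of the counted steps the allowance was enough. Taken as it is, this step's barrier at B3LYP-D3(BJ)/def2-SVP misses the one at B3LYP-D3(BJ)/def2-TZVP by 3.3 kcal/mol; adding the median gives 8.1 kcal/mol and leaves 0.2 kcal/mol: within the allowance. The 62 steps counted include this step.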